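An aryl group on one end of the ylide, a methylene on the other, and a methyl group and a furan ring on the two alkyne carbons: `Fc1ccc([C:1]#[N+:9][CH2-:2])cc1.C[C:7]#[C:8]c1ccoc1>>C[C:7]1=[C:8](c2ccoc2)[CH2:2][N:9]=[C:1]1c1ccc(F)cc1`. As drawn, from left to right, this step is a 1,3-dipolar cycloaddition of a nitrile ylide to an alkyne.

Take the ylide. Its chain runs C1, N9, C2, with N9 in the middle. C1 carries a phenyl ring with a fluorine para to it, and C1 has a triple bond to N9 as drawn. N9 holds the formal plus charge. C2 is a methylene end with two hydrogens on it, and it holds the formal minus charge. Now the alkyne, which has different groups on its two carbons and no hydrogen on either. C7 carries a methyl group. C8 carries a furan ring, joined through a ring carbon that has no bond to the ring oxygen.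

Two bonds form, and each runs from an end of the ylide to an end of the alkyne. C1-C7 joins the aryl-bearing carbon to the methyl-bearing carbon. C2-C8 joins the methylene end to the furan-bearing carbon. The product is a five-membered ring with one nitrogen in it, running C1, N9, C2, C8, C7. C7-C8, a triple bond in the alkyne, is a double bond in this ring. The nitrogen has a double bond to its aryl-bearing carbon. C2 is the one ring atom with hydrogens on it, and the product carries no formal charges.

The structures are the gas-phase ones throughout, and a solvent model is laid on them in single-point calculations; the level is B3LYP-D3(BJ)/def2-SVP throughout, and the kind of energy is electronic; every barrier is taken from the separated molecules. The barrier of this step is 8.4 kcal/mol in the gas phase, 10.1 kcal/mol in a conductor-like polarizable continuum model of acetonitrile: the change of medium shifts the barrier by +1.7 kcal/mol. Taking the 305 counted steps of the class together, the median shift of the barrier is +1.8 kcal/mol; eight of ten lie between +1.1 kcal/mol and +2.6 kcal/mol; this step, itself counted, lies within that span. When a further step of the class is taken up, the barrier in the gas phase plus 1.8 kcal/mol serves as the estimate of the one in the conductor-like model of acetonitrile; that estimate has a margin of 0.8 kcal/mol (so far does the span reach from its median); the margin is as wide as the shift scatters in the class and says nothing of a model's accuracy. Worked through for this step, 8.4 kcal/mol plus 1.8 kcal/mol equals 10.2 kcal/mol, and the calculation in the conductor-like model of acetonitrile has 10.1 kcal/mol; the two lie 0.1 kcal/mol apart, inside the margin; had nothing been added, 1.7 kcal/mol would lie between the two.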